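`C/[N:3]=[CH:6]/[CH:4]=[CH:9]\[O:1][C:5](=O)c1ccc(C(F)(F)F)cc1`

A: Both reactants carry an ester group on O1, with C5 as its carbonyl carbon. At the other end of the chain stands the imine nitrogen N3. The first reactant, `C/[N:3]=[CH:6]/[CH:4]=[CH:9]\[O:1][C:5](=O)c1ccc(C(F)(F)F)cc1`, has a 4-(trifluoromethyl)phenyl group on C5. The second, `C/N=C/C=C\OC(=O)C[Si](C)(C)C`, has a (trimethylsilyl)methyl group there.

B: And which bonds are made and broken?

A: N3-C5 forms and O1-C5 breaks. The varied group sits on C5, the atom that gains one bond and loses another.

B: What would one expect from the structures alone?

A: The forecaster reasoned that the (trimethylsilyl)methyl group would push electron density into the carbonyl and dampen the electrophilicity of C5. It expected the para trifluoromethyl group to make the ring strongly withdrawing and C5 markedly electrophilic. The forecaster judged that this pull would outweigh the conjugation lost at C5. The forecaster concluded that the 4-(trifluoromethyl)phenyl member would have the lower barrier, and it guessed a size for the gap. Energies are given in electronic energy at ωB97M-V/def2-TZVP//B3LYP-D3(BJ)/def2-SVP in the gas phase, unless something else is named, and a barrier is counted from the reactant at its lowest located minimum. On the order of the two members, the blind forecast that the 4-(trifluoromethyl)phenyl member would have the lower barrier holds: the barrier in electronic energy above the reactant at its lowest located minimum at ωB97M-V/def2-TZVP//B3LYP-D3(BJ)/def2-SVP in the gas phase for the 4-(trifluoromethyl)phenyl member, 13.4 kcal/mol, is lower than that for the (trimethylsilyl)methyl member, 16.7 kcal/mol.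

B: And the gap?

A: The blind forecast of 2.0 kcal/mol for the gap by which the 4-(trifluoromethyl)phenyl member would lie below the other, both barriers taken in electronic energy above the reactant at its lowest located minimum at ωB97M-V/def2-TZVP//B3LYP-D3(BJ)/def2-SVP in the gas phase, came out 1.3 kcal/mol too small, which counts as a hit.

B: What is the difference on its own?

A: The barrier in electronic energy above the reactant at its lowest located minimum at ωB97M-V/def2-TZVP//B3LYP-D3(BJ)/def2-SVP in the gas phase of the 4-(trifluoromethyl)phenyl member lies 3.3 kcal/mol below that of the (trimethylsilyl)methyl member.

B: Now the transition states. What do the two reacting bonds look like?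

A: The optimised structures have lengths of 1.84 Å for N3-C5 and 1.53 Å for O1-C5 at the transition state of the 4-(trifluoromethyl)phenyl member, and lengths of 1.86 Å for N3-C5 and 1.58 Å for O1-C5 at the transition state of the (trimethylsilyl)methyl member.

B: And O1-C5 in the two members?

A: O1-C5 at the transition state of the 4-(trifluoromethyl)phenyl member, 1.53 Å, is shorter than that bond at the transition state of the (trimethylsilyl)methyl member, 1.58 Å.

B: How far has each bond come?

A: The bond orders are of Wiberg's kind, in the IAO basis, at B3LYP-D3(BJ)/def2-SVP. The two members are about the same in the N3-C5 distance, the share of its change in bond order that N3-C5 has made and the share of its change in bond order that O1-C5 has made, all at the transition state. As for the position on the path, the transition state is early in both members.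

B: Where does the step end?

A: The reaction energy in electronic energy between the separate, relaxed molecules of the two sides at ωB97M-V/def2-TZVP//B3LYP-D3(BJ)/def2-SVP in the gas phase for the (trimethylsilyl)methyl member, -3.3 kcal/mol, and that for the 4-(trifluoromethyl)phenyl member, -3.5 kcal/mol, are about the same.

B: One more look at the barriers?

A: The barrier in electronic energy above the reactant at its lowest located minimum at B3LYP-D3(BJ)/def2-SVP in the gas phase for the 4-(trifluoromethyl)phenyl member, 11.8 kcal/mol, is lower than that for the (trimethylsilyl)methyl member, 13.7 kcal/mol.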